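Notes to self, cyclobutenone opening. Start with the drawing: `C[C@@H:9]1[C:5](=O)[CH:7]=[C:2]1C1OCCO1`. The ring has four atoms: C9, C5, C7 and C2. C9 is the saturated ring carbon; it carries the methyl group and one hydrogen. C5, next to it, is the carbonyl carbon. C7 carries one hydrogen and shares the ring double bond with C2. C2 carries the dioxolanyl group, whose acetal carbon has two ring oxygens and one hydrogen. So the methyl and the dioxolanyl group stand on neighbouring ring atoms, C9 and C2, and the carbonyl carbon is the other neighbour of C9.

The bond that breaks is C5-C9. It is the same bond on both paths, so the fork lies in the alkene that comes out. Drawn out with labels, the E-alkene path is `C[C@@H:9]1[C:5](=O)[CH:7]=[C:2]1C1OCCO1>>C/[CH:9]=[C:2](/C1OCCO1)[CH:7]=[C:5]=O`. The Z-alkene path has the product `C/[CH:9]=[C:2](\C1OCCO1)[CH:7]=[C:5]=O`. In both products C2 and C9 are joined by a double bond, C7 and C5 form the ketene, and C7-C2 is a single bond. In the E-alkene the methyl on C9 stands cis to C7 and its ketene chain. In the Z-alkene it stands cis to the dioxolanyl group on C2.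

From the structures one would expect a conrotatory opening. The methyl on C9 would then swing either outward or inward. Outward rotation would give the Z-alkene, and inward rotation would give the E-alkene. The forecaster reasoned that a simple alkyl group should prefer the outward turn. It reasoned that an inward methyl would be pushed toward the carbonyl oxygen and the forming ketene. The forecaster expected a penalty on the outward path, since the methyl would come cis to the dioxolanyl ring. It judged that this penalty should be moderate, since the acetal hydrogen could point toward the methyl. The forecaster expected that the outward path would keep a clear but reduced advantage and give the Z-alkene.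

Barriers are counted from the reactant at its lowest located minimum; unless something else is named they are given in electronic energy, in the gas phase, at ωB97M-V/def2-TZVP//B3LYP-D3(BJ)/def2-SVP. The blind forecast that the Z-alkene path would have the lower barrier holds: the barrier in electronic energy above the reactant at its lowest located minimum at ωB97M-V/def2-TZVP//B3LYP-D3(BJ)/def2-SVP in the gas phase on the Z-alkene path, 28.2 kcal/mol, is lower than that on the E-alkene path, 31.9 kcal/mol. As for the size of that difference, the blind forecast of 2.0 kcal/mol for the gap by which the Z-alkene path would lie below the other, both barriers taken in electronic energy above the reactant at its lowest located minimum at ωB97M-V/def2-TZVP//B3LYP-D3(BJ)/def2-SVP in the gas phase, came out 1.7 kcal/mol too small, which counts as a hit.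

The Z-alkene path is favoured over the E-alkene path, of the paths computed, and the barrier in electronic energy above the reactant at its lowest located minimum at ωB97M-V/def2-TZVP//B3LYP-D3(BJ)/def2-SVP in the gas phase of the E-alkene path lies 3.7 kcal/mol above that of the Z-alkene path.

Where do the saddle points sit along the path? The transition state is central in both paths.

And what about the atoms of the breaking bond, C5 and C9? By bond order is meant the Wiberg bond order in the IAO basis, by charge the IAO charge, at B3LYP-D3(BJ)/def2-SVP. The two paths are about the same in the charge on C5 and the charge on C9, all at the transition state.

Turning to the products, the reaction energy in electronic energy between the separate, relaxed molecules of the two sides at ωB97M-V/def2-TZVP//B3LYP-D3(BJ)/def2-SVP in the gas phase on the E-alkene path, -4.6 kcal/mol, is lower than that on the Z-alkene path, -2.5 kcal/mol.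

Last note, on the method used for the geometries: the barrier in electronic energy above the reactant at its lowest located minimum at B3LYP-D3(BJ)/def2-SVP in the gas phase on the Z-alkene path, 24.5 kcal/mol, is lower than that on the E-alkene path, 28.9 kcal/mol.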